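A: Start from the drawing, `C[CH2:8][NH:9][CH:1](N)[NH:7]N`. C1 carries three nitrogen atoms: an amino group, the ring-free amine nitrogen N9, and N7, which bears a further amino group. N9 links C1 to C8, and C8 holds a methyl group and the hydrogen H8.

B: And the products?

A: `C/[CH:8]=[NH+:9]/[CH-:1]N` and `N[NH2:7]`. C1-N7 breaks and C8-H8 breaks, while N7-H8 forms, so N7 leaves with H8 as part of the second product. In the first product C8-N9 rises to a double bond, N9 is drawn with a positive formal charge and C1 with a negative one.

B: Which atoms take part at the saddle point?

A: C1, N7, H8, C8 and N9; at the transition state the reacting atoms form a ring of five atoms.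

B: Two bonds are given up, one is made, and the product is drawn with separated charges. How high is the barrier, and what does the step cost between its end points? State your convention before any number.

A: Here energies are given in electronic energy at B3LYP-D3(BJ)/def2-SVP in the gas phase, unless something else is named, and a barrier is counted from the minimum at the reactant end of the path. For the step the calculation finds a barrier of 62.0 kcal/mol in electronic energy above the minimum at the reactant end of the path at B3LYP-D3(BJ)/def2-SVP in the gas phase. The end points are separated by a reaction energy in electronic energy between the minima at the two ends of the path at B3LYP-D3(BJ)/def2-SVP in the gas phase that comes to 41.6 kcal/mol.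

B: A barrier belongs to its level. What do the single points on these optimised structures give, beginning with the level whose name is closest?

A: There the result is a barrier of 62.7 kcal/mol in electronic energy above the minimum at the reactant end of the path at B3LYP/def2-SVP//B3LYP-D3(BJ)/def2-SVP in the gas phase. As for the shift, going from B3LYP-D3(BJ)/def2-SVP to B3LYP/def2-SVP//B3LYP-D3(BJ)/def2-SVP, in electronic energy in the gas phase, moves the barrier, counted from the minimum at the reactant end of the path, by 0.8 kcal/mol, which counts as about the same. The matching end-to-end value is a reaction energy in electronic energy between the minima at the two ends of the path at B3LYP/def2-SVP//B3LYP-D3(BJ)/def2-SVP in the gas phase that comes to 40.9 kcal/mol.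

B: Next level, then.

A: It yields a barrier of 68.3 kcal/mol in electronic energy above the minimum at the reactant end of the path at M06-2X/def2-TZVP//B3LYP-D3(BJ)/def2-SVP in the gas phase. Against the starting value, going from B3LYP-D3(BJ)/def2-SVP to M06-2X/def2-TZVP//B3LYP-D3(BJ)/def2-SVP, in electronic energy in the gas phase, raises the barrier, counted from the minimum at the reactant end of the path, by 6.3 kcal/mol. Alongside stands a reaction energy in electronic energy between the minima at the two ends of the path at M06-2X/def2-TZVP//B3LYP-D3(BJ)/def2-SVP in the gas phase that comes to 47.5 kcal/mol.

B: And the remaining one?

A: We obtain a barrier of 68.6 kcal/mol in electronic energy above the minimum at the reactant end of the path at ωB97M-V/def2-TZVP//B3LYP-D3(BJ)/def2-SVP in the gas phase, with a reaction energy in electronic energy between the minima at the two ends of the path at ωB97M-V/def2-TZVP//B3LYP-D3(BJ)/def2-SVP in the gas phase that comes to 49.7 kcal/mol. For this pair, going from B3LYP-D3(BJ)/def2-SVP to ωB97M-V/def2-TZVP//B3LYP-D3(BJ)/def2-SVP, in electronic energy in the gas phase, raises the barrier, counted from the minimum at the reactant end of the path, by 6.6 kcal/mol.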